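`CO[C:7]([O:6][CH2:9][C:2](C(C)(C)C)=[CH2:3])=[S:4]`

C7 of the reactant carries a methoxy group, a double bond to S4 and a single bond to O6. From O6 the chain runs through the methylene carbon C9 to C2. C2 bears a tert-butyl group and a double bond to the terminal methylene carbon C3.

Which change is drawn between this molecule and its product? The reaction is `CO[C:7]([O:6][CH2:9][C:2](C(C)(C)C)=[CH2:3])=[S:4]>>CO[C:7](=[O:6])[S:4][CH2:3][C:2](C(C)(C)C)=[CH2:9]`.

As drawn, from left to right, this step is a concerted [3,3] rearrangement of an O-allylic thiono compound to the S-allylic thiolo compound.

Which single bonds are made and lost? S4-C3 forms, joining the sulfur to the terminal alkene carbon, and O6-C9 breaks, parting the oxygen from its methylene carbon.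

What becomes of the double bonds? Around C7, C7-O6 rises to a double bond and S4-C7 drops to a single bond. In the three-carbon unit, C9-C2 rises to a double bond and C2-C3 drops to a single bond.

What is new in the product? C7 is now a carbonyl carbon bearing S4, C3 is a methylene carbon bound to sulfur, and C9 is the terminal methylene carbon of the alkene.

Electronic energies in the gas phase, barriers from the reactant at its lowest located minimum; both levels on geometries from B3LYP-D3(BJ)/def2-SVP. This step's barrier reads 25.2 kcal/mol at B3LYP-D3(BJ)/def2-SVP and 30.9 kcal/mol at ωB97M-V/def2-TZVP, a move by +5.7 kcal/mol. That move has a median of +5.1 kcal/mol in its class (201 steps computed alike) and runs from +4.1 kcal/mol to +5.8 kcal/mol in eight of ten: this step lies inside that span. For a next step computed alike expect the barrier at ωB97M-V/def2-TZVP within 1.0 kcal/mol of its barrier at B3LYP-D3(BJ)/def2-SVP plus the class's median: in the class itself that held for eight of ten or more of the steps. Taken as it is, this step's barrier at B3LYP-D3(BJ)/def2-SVP misses the one at ωB97M-V/def2-TZVP by 5.7 kcal/mol; once the median is added the distance is 0.6 kcal/mol (the sum: 30.3 kcal/mol): within the allowance. This step is itself among the 201 steps counted.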